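Which bonds have to be made and broken, by atom label, in `[CH:5]#[CH:1].c1ccc2c(c1)O[BH:6]O2>>c1ccc2c(c1)O[B:6]([CH:5]=[CH2:1])O2`, and what does each side consist of?

As drawn, from left to right, this step is a hydroboration of an alkyne by a free monomeric borane, boron and hydrogen adding to one side over four centres.

C5-B6 and C1-H6 are the two new bonds on the product side, and B6-H6 is the bond that is gone, with H6 passing from B6 to C1. The C5-C1 bond is drawn triple on the left and double on the right. Two molecules stand on the left. One is ethyne, `[CH:5]#[CH:1]`, made of C5 and C1, each carbon carrying one hydrogen. The other is the borane `[BH:6]1Oc2ccccc2O1`: B6 carries H6 and two oxygen atoms, and those oxygens join B6 to two adjacent carbons of a benzene ring, closing a five-membered ring of B6, two oxygens and two carbons. One molecule stands on the right, `[CH2:1]=[CH:5][B:6]1Oc2ccccc2O1`. Its B6 carries C5 and the two oxygens. C5 carries B6, C1 and one hydrogen, and C1 is a methylene end with the former H6 and one further hydrogen.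

Electronic energies in the gas phase are used throughout; each reaction energy is taken between the separate, relaxed molecules of the two sides; the two levels differ in how the energy is computed, not in the structures: the geometries are those of B3LYP-D3(BJ)/def2-SVP. This step's reaction energy reads -52.7 kcal/mol at B3LYP/def2-SVP and -55.7 kcal/mol at B3LYP-D3(BJ)/def2-SVP: a shift of -3.0 kcal/mol. Among the 104 steps counted for this class, the shift has a median of -5.3 kcal/mol, eight of ten from -8.0 kcal/mol to -4.2 kcal/mol; this step, one of those counted, lies over that span. As to a further step of the class, the reaction energy at B3LYP-D3(BJ)/def2-SVP is estimated as the one at B3LYP/def2-SVP less 5.3 kcal/mol; 2.7 kcal/mol is the margin (how far that span reaches from its median); it is the shift's spread that the margin measures: how near either level comes to the true value is another matter. This step by the rule: -52.7 kcal/mol less 5.3 kcal/mol comes to -58.0 kcal/mol, against -55.7 kcal/mol at B3LYP-D3(BJ)/def2-SVP; the two values lie 2.3 kcal/mol apart, inside the margin; since the margin is the span's longer side, a step beyond the end nearer the median can still lie inside it.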